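The drawing of the reaction tells which groups stand where: `Clc1ccc([CH:3]=[N+:5]=[N-:9])cc1.C[C:7]1=[CH:2]C1>>C[C@@:7]12C[C@@H:2]1[N:9]=[N:5][C@@H:3]2c1ccc(Cl)cc1`

What sits on the diazo partner? C3 bears one hydrogen and a phenyl ring, and the chlorine atom on that ring stands para to C3. C3 is double-bonded to N5, and N5 is double-bonded to the terminal N9. As drawn, N5 carries a formal positive charge and N9 a formal negative one.

What sits on the other partner? It is a cyclopropene with a methyl group on C7 and one hydrogen on C2. The double bond joins C7 and C2, and a methylene carbon closes the three-membered ring.

Which ends of the partners meet? The product answers that. C3-C7 forms, joining the carbon with the aryl group to the carbon with the methyl group. N9-C2 forms, joining the terminal nitrogen to the ring carbon with the hydrogen. Two bonds form in this one step, and at the transition state C3, N5, N9, C2 and C7 make up a ring of five atoms.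

What happens to the bonds already there? C3-N5 drops to a single bond, and C7-C2 drops to a single bond. The link between N5 and N9 is drawn as a double bond on both sides of the arrow. The product is bicyclic: the new ring runs through C3, N5, N9, C2 and C7, and the three-membered ring stays, fused to it. C7 now bears the methyl group, the methylene carbon, C2 and C3. The chlorophenyl group stays on C3, and the methylene carbon keeps its two hydrogens.

How high is the barrier of this addition, and how far does it differ from one setting to the next?

No structure was relaxed in a solvent: each number there rests on single points at the gas-phase geometries and is set against the gas phase; energies are electronic, at B3LYP-D3(BJ)/def2-SVP, the barrier counted from the complex of the two partners; 0.5 kcal/mol or less counts as about the same. In the calculation, this cycloaddition has a barrier of 14.3 kcal/mol in the gas phase.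

In acetonitrile the conductor-like model lowers the barrier by 0.2 kcal/mol and SMD lowers it by 0.2 kcal/mol: both count as about the same as in the gas phase.

In toluene the conductor-like model lowers the barrier by 0.1 kcal/mol and SMD raises it by 0.1 kcal/mol: both count as about the same as in the gas phase.

In the conductor-like model the barrier comes out about the same in acetonitrile and in toluene: 0.1 kcal/mol apart.

What happens at the reacting atoms themselves?

Charges are IAO charges. The labelled atoms are C3, N5 and N9 of the diazo unit and C7 and C2 of the ring double bond: at them C3-C7 and N9-C2 form, and C3-N5 and C7-C2 each drop to a single bond. The labelled atoms bear 0.25 e less charge, whatever its sign, at the transition state than at the reactant end of the path. In every 100 steps computed alike whose labelled atoms bear over 0.10 e less charge, signs aside, at the transition state, acetonitrile in the conductor-like model lowers the barrier in 31, raises it in 33 and leaves it about the same in 36: this step belongs to the 36 with about the same barrier; in SMD acetonitrile leaves this step's barrier about the same.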